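Look at the reaction as drawn, and read the structures with me: `[cH:2]1[cH:11][n:10][n:6][cH:5][n:3]1.CN(C)C(=O)[C:4](C)=[CH2:7]>>CN(C)C(=O)[C@@:4]1(C)[C@H:5]2[N:6]=[N:10][C@H:11]([CH:2]=[N:3]2)[CH2:7]1`. What sits on the reacting atoms? On the left you have the azine `[cH:2]1[cH:11][n:10][n:6][cH:5][n:3]1`, a six-membered ring with three nitrogens, N3, N6 and N10, and three carbons, C2, C5 and C11. C5 carries one hydrogen and has N3 and N6 as ring neighbours; C11 carries one hydrogen and has N10 and C2 as ring neighbours. The alkene `[CH2:7]=[C:4](C)C(=O)N(C)C` has a methylene end, C7, with two hydrogens, and at its other end C4 bears a methyl group and the dimethylamide group, attached through its carbonyl carbon. The step drawn here, read from left to right, is a Diels-Alder reaction of an azine with an alkene. Which bonds are new on the right? Two bonds form: C11-C7 and C5-C4. What goes? C7-C4 drops to a single bond, and in the azine ring C11-N10, N6-C5, C2-C11 and C5-N3 each drop to a single bond. N10-N6 rises to a double bond, and C2-N3 rises to a double bond. The product `CN(C)C(=O)[C@:4]1(C)[CH2:7][C@H:11]2[CH:2]=[N:3][C@@H:5]1[N:6]=[N:10]2` is bicyclic: C5 and C11 are its bridgeheads, joined by three bridges of two atoms each, N6 and N10, N3 and C2, C4 and C7. Reaction energies are differences between the separate, relaxed molecules of the two sides; the geometries come from B3LYP-D3(BJ)/def2-SVP and stay the same at both levels; electronic energies in the gas phase are used throughout. For this step the calculation gives a reaction energy of -11.7 kcal/mol at M06-2X/def2-TZVP and of -14.4 kcal/mol at ωB97M-V/def2-TZVP: the reaction energy shifts by -2.7 kcal/mol. For this class (586 counted steps), shifts run from -3.7 kcal/mol to -2.6 kcal/mol in eight cases of ten, with a median of -3.1 kcal/mol; this step, one of those counted, lies inside that span. With a further step of this class in hand, its reaction energy at M06-2X/def2-TZVP less 3.1 kcal/mol stands for the one at ωB97M-V/def2-TZVP; 0.6 kcal/mol is the margin (how far that span reaches from its median); the margin is on the shift between the two levels alone, not on how accurate either level is. This step by the rule: -11.7 kcal/mol less 3.1 kcal/mol comes to -14.8 kcal/mol; the value computed at ωB97M-V/def2-TZVP is -14.4 kcal/mol; the difference, 0.4 kcal/mol, is inside the margin.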